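Look at the bonds that have to change in `FC(F)(F)[N+:6](=[O:1])[O-:7].FC(F)(F)[C:3]#[CH:5]>>FC(F)(F)[N:6]1[O:1][CH:5]=[C:3](C(F)(F)F)[O:7]1`. Two bonds form, O1-C5 and O7-C3. O1-N6 drops to a single bond. The triple bond between C3 and C5 is drawn as a double bond in the product. What do you get? The atoms N6, O1, C5, C3 and O7 make up a five-membered ring in `FC(F)(F)[C:3]1=[CH:5][O:1][N:6](C(F)(F)F)[O:7]1`, with both of those oxygens bonded to N6. At the transition state, the reacting atoms form a ring of five atoms.

So how high is the barrier? And when someone quotes that barrier to you, which number do they mean? Which kind of energy, which level, which medium? Fix the reference before any number appears. Unless something else is named, an energy here is an electronic energy at ωB97M-V/def2-TZVP on geometries from B3LYP-D3(BJ)/def2-SVP in the gas phase, and a barrier is counted from the separated molecules. For this saddle point the calculation gives a barrier in electronic energy above the separated molecules at ωB97M-V/def2-TZVP//B3LYP-D3(BJ)/def2-SVP in the gas phase that comes to 24.3 kcal/mol.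

Now walk through the kinds of energy, one at a time. Put in the zero-point energy and you arrive at a barrier in electronic energy with zero-point energy above the separated molecules at ωB97M-V/def2-TZVP//B3LYP-D3(BJ)/def2-SVP in the gas phase that comes to 24.9 kcal/mol. Next is the enthalpy, where you have a barrier in enthalpy above the separated molecules at ωB97M-V/def2-TZVP//B3LYP-D3(BJ)/def2-SVP in the gas phase that comes to 24.3 kcal/mol.

Take the harmonic treatment, and the step shows a barrier in free energy (harmonic, 1 atm) above the separated molecules at ωB97M-V/def2-TZVP//B3LYP-D3(BJ)/def2-SVP in the gas phase that comes to 37.4 kcal/mol. The free energy of activation is the difference in free energy between the transition state and the reactants, the quantity that enters the rate constant. Change the treatment of the low modes, and you read a barrier in free energy (low modes after Grimme, 1 atm) above the separated molecules at ωB97M-V/def2-TZVP//B3LYP-D3(BJ)/def2-SVP in the gas phase that comes to 38.1 kcal/mol. What about the standard state? With harmonic modes you now have a barrier in free energy (harmonic, 1 M) above the separated molecules at ωB97M-V/def2-TZVP//B3LYP-D3(BJ)/def2-SVP in the gas phase that comes to 35.5 kcal/mol. With the low modes treated as before, the calculation arrives at a barrier in free energy (low modes after Grimme, 1 M) above the separated molecules at ωB97M-V/def2-TZVP//B3LYP-D3(BJ)/def2-SVP in the gas phase that comes to 36.2 kcal/mol.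

Do these steps look alike on the geometry's own level? Going from electronic energy to free energy (harmonic, 1 atm) at B3LYP-D3(BJ)/def2-SVP in the gas phase raises the barrier, counted from the separated molecules, by 13.2 kcal/mol.

Now hold the geometries still and swap the method. With the saddle point and the minima on both sides kept as optimised at B3LYP-D3(BJ)/def2-SVP, the barrier in electronic energy above the separated molecules in the gas phase comes to 18.9 kcal/mol at B3LYP-D3(BJ)/def2-SVP, 21.4 kcal/mol at B3LYP/6-31G(d), 24.9 kcal/mol at M06-2X/def2-TZVP, 27.4 kcal/mol at ωB97X-D/def2-TZVP and 24.3 kcal/mol at ωB97M-V/def2-TZVP. How does each compare with the level that produced those geometries? Set against B3LYP-D3(BJ)/def2-SVP, B3LYP/6-31G(d)//B3LYP-D3(BJ)/def2-SVP raises the barrier, counted from the separated molecules, by 2.6 kcal/mol, both in electronic energy in the gas phase. Then, set against B3LYP-D3(BJ)/def2-SVP, M06-2X/def2-TZVP//B3LYP-D3(BJ)/def2-SVP raises the barrier, counted from the separated molecules, by 6.0 kcal/mol, both in electronic energy in the gas phase. And set against B3LYP-D3(BJ)/def2-SVP, ωB97X-D/def2-TZVP//B3LYP-D3(BJ)/def2-SVP raises the barrier, counted from the separated molecules, by 8.6 kcal/mol, both in electronic energy in the gas phase.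

Last, you can surround the molecules with a continuum. Going from the gas phase to a conductor-like polarizable continuum model of toluene at B3LYP-D3(BJ)/def2-SVP, in electronic energy, raises the barrier, counted from the separated molecules, by 1.1 kcal/mol. With the other model of that solvent, going from the gas phase to the SMD (solvation model based on density) continuum model of toluene at B3LYP-D3(BJ)/def2-SVP, in electronic energy, moves the barrier, counted from the separated molecules, by 0.7 kcal/mol, which counts as about the same. Now a second solvent: going from the gas phase to a conductor-like polarizable continuum model of acetonitrile at B3LYP-D3(BJ)/def2-SVP, in electronic energy, raises the barrier, counted from the separated molecules, by 1.9 kcal/mol. And with its other model, going from the gas phase to the SMD (solvation model based on density) continuum model of acetonitrile at B3LYP-D3(BJ)/def2-SVP, in electronic energy, moves the barrier, counted from the separated molecules, by 0.9 kcal/mol, which counts as about the same.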